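Notes to self on the ring contraction of `C[c:8]1[cH:3][n:6][c:7](C)[n:5]1O` to `C[C:7]1=[N:6][CH:3]1/[C:8](C)=[N:5]/O`. The forecaster thought of this at once as a five-membered ring that would collapse to a three-membered one. It reasoned that the part around N5 would be pushed out of the ring to become the oxime side chain. The bookkeeping can be read off the drawings. In the labelled reactant `C[c:7]1[n:6][cH:3][c:8](C)[n:5]1O`, N5 carries the hydroxyl group and sits between C7 and C8, each of which bears a methyl group. N6 links C7 to C3, and C3 is joined to C8. In the product N5-C7 is lost, so the five-membered ring is open. C7-C3 is a new bond, so C7, N6 and C3 make up a three-membered ring. C8 now hangs off C3 as a side chain, still bonded to N5 and its hydroxyl group.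

How the forecaster got to its guesses, in short. The forecaster reasoned that the cyclic stabilisation of the starting ring would have to be given up along the way. It thought that the small ring with a double bond inside it should leave the product well above the reactant. The methyl groups, in the forecaster's view, would not be able to make up for that. The hydroxyl group on N5 was expected to weaken the ring bond to C7 only slightly. The forecaster concluded that the barrier should be high. It also expected a saddle point that would look like the product, since it judged the step to be strongly uphill. On geometry, the forecaster pictured C7 and C3 moving in from their distance across the ring toward bonding range. It expected N5-C7 to be stretched clearly beyond a normal bond at the same point.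

Now the calculation, item by item, geometry first. The saddle point is a proper one, with a single imaginary frequency of 631i cm-1, and the reacting atoms form a ring of four atoms there. For the new bond, the optimised structure has C7-C3 measuring 1.88 Å at the transition state, to be set against C7-C3 measuring 1.45 Å at the product end of the path. On that distance: the blind forecast of 1.85 Å for C7-C3 at the transition state is 0.03 Å shorter than the calculated value and counts as a hit. The bond that opens the ring starts as N5-C7 measuring 1.37 Å at the reactant end of the path, and the saddle point shows N5-C7 measuring 2.18 Å at the transition state. The forecast of 1.95 Å for N5-C7 is 0.23 Å shorter than the calculated value.

A note on conventions for what comes next: charges are IAO charges and bond orders are Wiberg bond orders in the IAO basis, at B3LYP-D3(BJ)/def2-SVP. At the saddle point I find C7-C3 with a bond order of 0.44 at the transition state and N5-C7 with a bond order of 0.29. Put as progress, C7-C3 has covered 44% of the way to its product bond order, while N5-C7 has covered 77% of the way to its product bond order. As for the sequence, along the path C7-C3 lags behind N5-C7. The motion across the top is worth writing down too: of the stretching of the two forming and breaking bonds in the imaginary mode, C7-C3 makes up 94%. The rest of the skeleton has C7-N6 with a bond order of 1.95 at the transition state and N5-C8 with a bond order of 1.48. The charge on the departing nitrogen goes from 0.07 e on N5 at the reactant end of the path to -0.19 e on N5 at the transition state. Averaged over the pair, the two forming and breaking bonds have made 60% of their change in bond order on average. Regarding where the saddle point sits on the path, the blind forecast that the transition state would be late holds: the saddle point is late.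

Energies to finish. Convention for these notes: energies are given in electronic energy at ωB97M-V/def2-TZVP//B3LYP-D3(BJ)/def2-SVP in the gas phase, unless something else is named, and a barrier is counted from the minimum at the reactant end of the path. From end to end the step has a reaction energy in electronic energy between the minima at the two ends of the path at ωB97M-V/def2-TZVP//B3LYP-D3(BJ)/def2-SVP in the gas phase that comes to 39.8 kcal/mol. To check how the climb depends on the functional, I noted a barrier of 89.6 kcal/mol in electronic energy above the minimum at the reactant end of the path at B3LYP-D3(BJ)/def2-SVP in the gas phase. A second check is a barrier of 89.9 kcal/mol in electronic energy above the minimum at the reactant end of the path at M06-2X/def2-TZVP//B3LYP-D3(BJ)/def2-SVP in the gas phase. The number to keep is a barrier of 88.2 kcal/mol in electronic energy above the minimum at the reactant end of the path at ωB97M-V/def2-TZVP//B3LYP-D3(BJ)/def2-SVP in the gas phase. Set next to that value, the blind forecast of 55.0 kcal/mol for the barrier in electronic energy above the minimum at the reactant end of the path at ωB97M-V/def2-TZVP//B3LYP-D3(BJ)/def2-SVP in the gas phase lies 33.2 kcal/mol under the calculated value.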